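`CCCC[S:5]C.C[C@@:1]1(C(F)(F)F)[O:8][O:6]1`

I start with what is drawn. S5 carries a butyl group and a methyl group. C1 carries a methyl group and a trifluoromethyl group. The second molecule holds a three-membered ring of C1, O6 and O8. I write the step out: `CCCC[S:5]C.C[C@@:1]1(C(F)(F)F)[O:8][O:6]1>>CCCC[S@:5](C)=[O:8].C[C:1](C(F)(F)F)=[O:6]`. As drawn, from left to right, this step is an oxidation of a sulfide to a sulfoxide by a dioxirane.

Now I read off the changes. S5-O8 forms. O8-O6 breaks. O8-C1 breaks. O6-C1 rises to a double bond.

What should the groups do? The forecaster reasoned that the trifluoromethyl group would make the ring a strong oxygen donor. The forecaster argued that the sulfur lone pair should be a good, accessible nucleophile. From these groups one would expect an easy oxygen transfer. The forecaster reasoned that bond accounting should govern the reaction energy. The forecaster pictured a weak oxygen-oxygen bond traded for a strong sulfur-oxygen bond and a strong carbonyl.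

Now I need a number. Unless something else is named, barriers are counted from the separated molecules and given in electronic energy, in the gas phase, at ωB97M-V/def2-TZVP//B3LYP-D3(BJ)/def2-SVP. I begin with the bare climb, and the calculation gives a 3.8 kcal/mol barrier in electronic energy above the separated molecules at ωB97M-V/def2-TZVP//B3LYP-D3(BJ)/def2-SVP in the gas phase. The blind forecast of 10.0 kcal/mol for the barrier in electronic energy above the separated molecules at ωB97M-V/def2-TZVP//B3LYP-D3(BJ)/def2-SVP in the gas phase proved 6.2 kcal/mol too high.

I go on one kind of energy at a time. Zero-point energy is next: going from electronic energy to electronic energy with zero-point energy at B3LYP-D3(BJ)/def2-SVP in the gas phase moves the barrier, counted from the separated molecules, by 0.2 kcal/mol: the two values count as about the same. That leaves a 4.0 kcal/mol barrier in electronic energy with zero-point energy above the separated molecules at ωB97M-V/def2-TZVP//B3LYP-D3(BJ)/def2-SVP in the gas phase. Enthalpy is my next stop: going from electronic energy to enthalpy at B3LYP-D3(BJ)/def2-SVP in the gas phase moves the barrier, counted from the separated molecules, by 0.4 kcal/mol: the two values count as about the same. I note a 4.2 kcal/mol barrier in enthalpy above the separated molecules at ωB97M-V/def2-TZVP//B3LYP-D3(BJ)/def2-SVP in the gas phase.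

Now the big question of this step. The free energy of activation is the gap in free energy between the saddle point and its starting molecules, and it is the quantity that enters a rate expression. Going from electronic energy to free energy (harmonic, 1 atm) at B3LYP-D3(BJ)/def2-SVP in the gas phase raises the barrier, counted from the separated molecules, by 12.2 kcal/mol. I write down a 16.0 kcal/mol barrier in free energy (harmonic, 1 atm) above the separated molecules at ωB97M-V/def2-TZVP//B3LYP-D3(BJ)/def2-SVP in the gas phase.

Next I treat the low modes. Here I get a 17.2 kcal/mol barrier in free energy (low modes after Grimme, 1 atm) above the separated molecules at ωB97M-V/def2-TZVP//B3LYP-D3(BJ)/def2-SVP in the gas phase.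

The standard state remains. In the harmonic treatment I now have a 14.1 kcal/mol barrier in free energy (harmonic, 1 M) above the separated molecules at ωB97M-V/def2-TZVP//B3LYP-D3(BJ)/def2-SVP in the gas phase. With the low modes treated as before, I arrive at a 15.3 kcal/mol barrier in free energy (low modes after Grimme, 1 M) above the separated molecules at ωB97M-V/def2-TZVP//B3LYP-D3(BJ)/def2-SVP in the gas phase.

Now I follow the step to its end. First I write down a reaction energy that comes to -43.6 kcal/mol in electronic energy between the minima at the two ends of the path at B3LYP-D3(BJ)/def2-SVP in the gas phase. Then I take a reaction energy that comes to -54.1 kcal/mol in electronic energy between the minima at the two ends of the path at ωB97M-V/def2-TZVP//B3LYP-D3(BJ)/def2-SVP in the gas phase. Last I note a reaction energy that comes to -51.1 kcal/mol in electronic energy between the separate, relaxed molecules of the two sides at ωB97M-V/def2-TZVP//B3LYP-D3(BJ)/def2-SVP in the gas phase. The blind forecast of -66.0 kcal/mol for the reaction energy in electronic energy between the separate, relaxed molecules of the two sides at ωB97M-V/def2-TZVP//B3LYP-D3(BJ)/def2-SVP in the gas phase proved 14.9 kcal/mol too low.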